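Which bonds have to be made and broken? Read them off the reaction as drawn, `C[C@@H]1C[C@@H]1[C@H:9]([OH:3])[CH3:1]>>[CH4:1].C[C@@H]1C[C@@H]1[CH:9]=[O:3]`: C1-H3 has to be made, while O3-H3 and C1-C9 have to be broken. Its class: steps of two public data sets, computed anew, in which bonds between the same elements form, break and change their order in the same pattern. What is the starting molecule? It is a secondary alcohol, `C[C@@H]1C[C@@H]1[C@@H:9]([CH3:1])[OH:3]`, and it stands alone on the left of the arrow, with no second reactant and no catalyst drawn. Now take a look at C9. This carbon is a stereocentre as drawn, and it carries four groups: the hydroxyl group made up of O3 and H3, the methyl group C1, one hydrogen, and a carbon of a cyclopropane. That three-membered ring holds the carbon joined to C9, a methylene carbon, and a carbon that bears a methyl group of its own. What about O3? In the alcohol it has two single bonds, one to C9 and one to H3. Where does H3 go? It leaves O3 and ends up on C1, and C1 parts from C9 in the same step. The reacting atoms make up a ring of four atoms at the saddle point: C1, H3, O3 and C9. What comes out? Two molecules do. One is methane, `[CH4:1]`, with H3 as the new hydrogen on C1. The other is an aldehyde, `C[C@@H]1C[C@@H]1[CH:9]=[O:3]`, in which C9-O3 rises to a double bond and C9 is no longer a stereocentre. The two stereocentres of the cyclopropane are drawn alike on both sides of the arrow, and no ring bond stands among those that change. Geometries from B3LYP-D3(BJ)/def2-SVP; on them electronic energies in the gas phase, barriers from the minimum at the reactant end of the path. 86.1 kcal/mol at B3LYP/def2-SVP, 86.2 kcal/mol at B3LYP-D3(BJ)/def2-SVP: this step's barrier moves by +0.1 kcal/mol between the two. Eight of ten of the 194 steps of its class computed alike show a move between -0.4 kcal/mol and +0.4 kcal/mol, with a median of 0.0 kcal/mol: this step lies inside that span. Between B3LYP/def2-SVP and B3LYP-D3(BJ)/def2-SVP the class's median move is small, 0.0 kcal/mol: on a next step of this class computed alike it is the allowance that counts: 0.4 kcal/mol around the barrier at B3LYP/def2-SVP with the median added, as in eight of ten or more of these steps. For this step the sum is 86.1 kcal/mol and the barrier at B3LYP-D3(BJ)/def2-SVP 86.2 kcal/mol: 0.1 kcal/mol apart, within the allowance; without the median added the miss is 0.1 kcal/mol; this step is one of the 194 steps counted.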